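Notes to self on this ring opening. The starting material is a four-membered ring holding a ketone and one ring double bond, `N#C[C@@H:6]1[C:3](=O)[CH:1]=[C:5]1C(F)F`. C3 is the carbonyl carbon, C1 carries a hydrogen and is double-bonded to C5, C5 carries the difluoromethyl group, and C6, the saturated ring carbon, carries the cyano group and a hydrogen. C6 is bonded to both C3 and C5, so the cyano group stands right next to the bond that goes.

Both paths make the same bond changes. C3-C6 breaks. C3-C1 gains double-bond character, C5-C6 rises to a double bond, and C1-C5 drops to a single bond. The product is an open chain with a ketene at C3. The fork lies elsewhere, in the geometry of the new alkene. The Z-alkene path runs `N#C[C@@H:6]1[C:3](=O)[CH:1]=[C:5]1C(F)F>>N#C/[CH:6]=[C:5](\C(F)F)[CH:1]=[C:3]=O`, and the E-alkene path runs `N#C[C@H:6]1[C:3](=O)[CH:1]=[C:5]1C(F)F>>N#C/[CH:6]=[C:5](/C(F)F)[CH:1]=[C:3]=O`. The two reactant drawings are mirror images, but either enantiomer can take either path. Reading the drawn products, the Z-alkene product `N#C/[CH:6]=[C:5](/[CH:1]=[C:3]=O)C(F)F` has the cyano group cis to the difluoromethyl group across C5-C6, and the E-alkene product `N#C/[CH:6]=[C:5](\[CH:1]=[C:3]=O)C(F)F` has it cis to C1.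

The forecaster pictured the two paths as opposite senses of rotation at C6. The forecaster reasoned that the cyano group would turn inward on the E-alkene path, and that the hydrogen would turn inward on the Z-alkene path. The forecaster argued that a vacant orbital on an inward group could take up density from the breaking bond and bring the barrier down. The forecaster judged that a linear cyano group would meet little penalty on turning inward. An inward hydrogen was expected to offer nothing of this kind. The forecaster expected that the E-alkene path would have the lower barrier, and it guessed a size for the gap.

Barriers are counted from the reactant at its lowest located minimum; unless something else is named they are given in electronic energy, in the gas phase, at ωB97M-V/def2-TZVP//B3LYP-D3(BJ)/def2-SVP. Concerning the two barriers, the blind forecast that the E-alkene path would have the lower barrier does not hold: the barrier in electronic energy above the reactant at its lowest located minimum at ωB97M-V/def2-TZVP//B3LYP-D3(BJ)/def2-SVP in the gas phase on the Z-alkene path, 21.9 kcal/mol, is lower than that on the E-alkene path, 24.5 kcal/mol. The blind forecast of 2.0 kcal/mol for the gap by which the E-alkene path would lie below the other, both barriers taken in electronic energy above the reactant at its lowest located minimum at ωB97M-V/def2-TZVP//B3LYP-D3(BJ)/def2-SVP in the gas phase, came out 4.6 kcal/mol too large.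

Back at the fork, the Z-alkene path is favoured over the E-alkene path, of the paths computed, and the barrier in electronic energy above the reactant at its lowest located minimum at ωB97M-V/def2-TZVP//B3LYP-D3(BJ)/def2-SVP in the gas phase of the Z-alkene path lies 2.6 kcal/mol below that of the E-alkene path.

Now the transition states themselves. One convention for these notes: charges are IAO charges and bond orders are Wiberg bond orders in the IAO basis, at B3LYP-D3(BJ)/def2-SVP. How far along each path does the saddle point sit? The transition state is central in both paths. Do the two ends of the breaking bond, C3 and C6, differ in charge between the paths? The two paths are about the same in the charge on C3 and the charge on C6, all at the transition state.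

From the ring to the open chain, the reaction energy in electronic energy between the separate, relaxed molecules of the two sides at ωB97M-V/def2-TZVP//B3LYP-D3(BJ)/def2-SVP in the gas phase on the Z-alkene path, -9.0 kcal/mol, is higher than that on the E-alkene path, -10.3 kcal/mol. For later reading, the geometry step has its own pair of barriers, and the barrier in electronic energy above the reactant at its lowest located minimum at B3LYP-D3(BJ)/def2-SVP in the gas phase on the Z-alkene path, 17.7 kcal/mol, is lower than that on the E-alkene path, 21.2 kcal/mol.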